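What sits on the atoms that react? The step as drawn is `O=C1CC/[N+:5](=[CH:4]/c2ccc(Br)cc2)[N-:1]1.C[CH:9]=[O:6]>>C[C@H:9]1[C@@H:4](c2ccc(Br)cc2)[N:5]2CCC(=O)[N:1]2[O:6]1`. In the five-membered ring of `O=C1CC/[N+:5](=[CH:4]/c2ccc(Br)cc2)[N-:1]1`, N1 carries the negative charge and stands next to the ring's carbonyl carbon. N5 carries the positive charge, holds a ring methylene group and is double-bonded to C4. C4 bears one hydrogen and a phenyl ring with bromine at the para position. In `C[CH:9]=[O:6]`, C9 bears a methyl group and one hydrogen and is double-bonded to O6. What has to change? Two bonds form, C4-C9 and N1-O6. C4-N5 drops to a single bond, and so does C9-O6. In `C[C@@H:9]1[O:6][N:1]2C(=O)CC[N:5]2[C@@H:4]1c1ccc(Br)cc1`, N1, N5, C4, C9 and O6 make a five-membered ring, which shares both nitrogens with the ring of the starting dipole.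

As drawn, from left to right, this step is a 1,3-dipolar cycloaddition of an azomethine imine to a carbonyl group. This way round is one of two ways in which these two partners could add; calculation alone does not settle which way such partners take in an experiment.

The saddle point, an exo one, and the minima on both sides were optimised at B3LYP-D3(BJ)/def2-SVP. Every other level here is a single point on those geometries. What has to be known now? How high is the barrier at the geometry's own level, what is the reaction energy there, and what do the other levels give for these same structures?

The setting, unless another is named: electronic energy, B3LYP-D3(BJ)/def2-SVP, the gas phase, with a barrier measured from the separated molecules. The geometry's own level yields a barrier of 26.0 kcal/mol in electronic energy above the separated molecules at B3LYP-D3(BJ)/def2-SVP in the gas phase. For the step as a whole, the calculation finds a reaction energy of 19.1 kcal/mol in electronic energy between the separate, relaxed molecules of the two sides at B3LYP-D3(BJ)/def2-SVP in the gas phase.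

What comes out with a different functional and a different basis set on these structures? Single points on those geometries bring a barrier of 24.8 kcal/mol in electronic energy above the separated molecules at M06-2X/6-31G(d)//B3LYP-D3(BJ)/def2-SVP in the gas phase. For the step as a whole they bring a reaction energy of 9.6 kcal/mol in electronic energy between the separate, relaxed molecules of the two sides at M06-2X/6-31G(d)//B3LYP-D3(BJ)/def2-SVP in the gas phase. With B3LYP-D3(BJ)/def2-SVP as the reference, M06-2X/6-31G(d)//B3LYP-D3(BJ)/def2-SVP gives a barrier, counted from the separated molecules, that is 1.2 kcal/mol lower, in electronic energy in the gas phase.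

And a third functional, on the basis set of the geometry's own level? Here the saddle point stands at a barrier of 23.2 kcal/mol in electronic energy above the separated molecules at PBE0-D3(BJ)/def2-SVP//B3LYP-D3(BJ)/def2-SVP in the gas phase. The two sides of the step are separated by a reaction energy of 11.6 kcal/mol in electronic energy between the separate, relaxed molecules of the two sides at PBE0-D3(BJ)/def2-SVP//B3LYP-D3(BJ)/def2-SVP in the gas phase. With B3LYP-D3(BJ)/def2-SVP as the reference, PBE0-D3(BJ)/def2-SVP//B3LYP-D3(BJ)/def2-SVP gives a barrier, counted from the separated molecules, that is 2.8 kcal/mol lower, in electronic energy in the gas phase.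

What if that functional keeps its form and only the basis set is exchanged? Single points on the same geometries deliver a barrier of 26.8 kcal/mol in electronic energy above the separated molecules at PBE0-D3(BJ)/def2-TZVP//B3LYP-D3(BJ)/def2-SVP in the gas phase. The figure for the whole step is a reaction energy of 15.7 kcal/mol in electronic energy between the separate, relaxed molecules of the two sides at PBE0-D3(BJ)/def2-TZVP//B3LYP-D3(BJ)/def2-SVP in the gas phase. With B3LYP-D3(BJ)/def2-SVP as the reference, PBE0-D3(BJ)/def2-TZVP//B3LYP-D3(BJ)/def2-SVP moves the barrier, counted from the separated molecules, by no more than 0.8 kcal/mol, in electronic energy in the gas phase: the two values count as about the same.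

One functional remains, on that same basis set. What does it give? Single points on those geometries come to a barrier of 26.2 kcal/mol in electronic energy above the separated molecules at ωB97M-V/def2-TZVP//B3LYP-D3(BJ)/def2-SVP in the gas phase. The whole step stands at a reaction energy of 11.8 kcal/mol in electronic energy between the separate, relaxed molecules of the two sides at ωB97M-V/def2-TZVP//B3LYP-D3(BJ)/def2-SVP in the gas phase. With B3LYP-D3(BJ)/def2-SVP as the reference, ωB97M-V/def2-TZVP//B3LYP-D3(BJ)/def2-SVP moves the barrier, counted from the separated molecules, by no more than 0.2 kcal/mol, in electronic energy in the gas phase: the two values count as about the same.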